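Read from `C[C@@:6]12CC[C@@H:8]([O:1]1)[CH2:9]2>>C[C:6](CC[CH:8]=[CH2:9])=[O:1]`, which of the bonds C6-C9, C8-O1, C9-C8 and C6-O1 have to be made and which broken? The steps of one class all share one pattern of changing bonds between the same elements; in this step a carbon-carbon bond breaks, a carbon-oxygen bond breaks, a carbon-carbon single bond becomes a double bond and a carbon-oxygen single bond becomes a double bond; the members are steps that start from one molecule, taken from two public data sets and computed anew. For the class it counts which bonds change and which of them share an atom, nothing else in the molecule; no member has more than 9 non-hydrogen atoms.

What is the starting molecule? It is a bridged bicyclic ether. C6 and C8 are its two bridgeheads, linked three ways: through O1 alone, through C9 alone, and through a chain of two methylene groups. C6 carries a methyl group and no hydrogen, C8 carries one hydrogen, and C9 is a methylene carbon. C6, O1, C8 and C9 make a four-membered ring as drawn; the two-carbon chain makes a five-membered ring with O1, and another with C9.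

What happens to each labelled bond? C6-C9 breaks and C8-O1 breaks. C9-C8 rises to a double bond, and C6-O1 rises to a double bond. No pair of atoms that stands apart in the reactant becomes bonded.

What is new in the product? It is an open chain with a ketone at C6, where O1 is the carbonyl oxygen, and a terminal alkene at the other end of the two-carbon chain, with one hydrogen on C8 and two on C9.

What shape do the reacting atoms take on the way? At the saddle point, C6, C9, C8 and O1 form a ring of four atoms.

Barriers from the minimum at the reactant end of the path, in electronic energy, in the gas phase, on geometries optimised at B3LYP-D3(BJ)/def2-SVP. The barrier of this step: 58.1 kcal/mol at M06-2X/def2-TZVP; 56.3 kcal/mol at ωB97M-V/def2-TZVP; the move, -1.8 kcal/mol. For that change the class's median is -0.9 kcal/mol over 99 steps computed alike; eight of ten lie between -1.5 kcal/mol and +0.7 kcal/mol; this step lies under the lower end of that span. Here the allowance outweighs the class's median move, -0.9 kcal/mol; what carries over to a next step computed alike is the barrier at M06-2X/def2-TZVP plus the class's median, with an allowance of 1.6 kcal/mol, as an estimate of the barrier at ωB97M-V/def2-TZVP: the sum lay that near in eight of ten or more of the steps counted. If nothing is added, this step's barrier at M06-2X/def2-TZVP is 1.8 kcal/mol off the one at ωB97M-V/def2-TZVP; the sum with the median, 57.2 kcal/mol, is 0.9 kcal/mol off, within the allowance; the allowance is the greater distance from the median to an end of the span, so a step past the end nearer the median may still lie within it. The 99 steps counted include this step.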